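Here is the step for today's notes: `[Pd+:1]<-1<-2([c:4]3c(c(c(s3)N)C(=O)c3ccc(cc3)Cl)CC(C)(C)C)(<-[P:5](CC[P:3]2(C)C)(C)C)<-[CH:6](C#N)=[CH2:2]1>>[Pd+:1]<-1<-2(<-[P:3](CC[P:5]1(C)C)(C)C)[C@@H:6]([CH2:2][c:4]21sc(N)c(C(c2ccc(Cl)cc2)=O)c1CC(C)(C)C)C#N`. Start at the chlorine on the benzene ring, then cross that ring to the ketone carbon, which joins it to a thiophene ring. The thiophene also carries an amino group and a neopentyl group, and its carbon C4, bonded to the ring sulfur, is the atom attached to Pd1. Also on the metal sits the alkene C6-C2, held side-on, with a cyano group on C6 and two hydrogens on C2. In the starting complex Pd1 holds bis(dimethylphosphino)ethane. The origin of structures and energies is OrbMol v2, a neural network potential. The complex holds one positive charge in all, and no counterion was included. The step is the shift of an aryl carbon from cationic palladium to a bound alkene. As drawn, C4-C2 forms, Pd1-C2 breaks, C6-C2 drops from a double to a single bond, Pd1-C6 turns from a dative into a single bond and Pd1-C4 loosens. At the start C4 stands across Pd1 from P3, at the end C6 from P5, and no rearranged form was calculated. At the end C4 still fills a site on Pd1, and the drawing gives this looser hold as an arrow. At the start the alkene already lies in the plane of the other ligands, and the cost of turning it from an upright form is not counted.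

The forecaster was given the structures, the type of step, the method and a remark on the start, but no number. The forecaster read the metal as an electrophilic cationic centre gripped by a tight, strongly donating chelate, and charged the cost mainly to the migration itself. The forecaster judged the electron-rich aminothienyl carbon C4 ready to move, and reasoned that the cyano group polarised the alkene, which made C2 the natural receiving end and left the metal on the stabilised carbon C6. The neopentyl group beside C4 crowded the start and held the ring roughly perpendicular to the plane, and as the ring tilted during the shift, relief and hindrance seemed roughly to cancel. The phosphine opposite C4 seemed to weaken that bond, and all this pointed to a moderate barrier, typical of cationic insertion and a little lower than for ethylene. The forecaster judged the trade of a metal-aryl bond and an alkene hold for a metal-alkyl bond and a new carbon-carbon bond, with the thienyl ring staying on as a side-on contact through C4, clearly downhill. The saddle point was pictured as early to central, with only a modest stretch at the metal, as the ring stayed bridged to it.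

Now for the calculation's side of the notes. OrbMol v2 was fitted to ωB97M-V/def2-TZVPD; a small network trained at this level on like steps corrected the electronic energies. What does the climb cost, and how far downhill does the step go? Energies are gas-phase electronic energy, counted from the starting form. The calculation yields a saddle point 6.2 kcal/mol above the start. The barrier is that of a single starting conformer. The second minimum sits 27.5 kcal/mol below the first. That leaves a barrier of 33.7 kcal/mol for the way back. For the barrier the guess stood at 15.0 kcal/mol, 8.8 kcal/mol too high. On end minus start the forecaster offered -14.0 kcal/mol, which is 13.5 kcal/mol too high.

Next comes the geometry, beginning with the new bond. At the saddle point C4-C2 measures 2.14 Å; it is 2.78 Å at the start and 1.52 Å at the end. On C4-C2 at the transition state the forecaster offered 2.05 Å, which is 0.09 Å too short. Then the bond the aryl carbon starts from. Pd1-C4 is 2.07 Å at the start and 2.10 Å at the saddle point. For Pd1-C4 at the transition state the guess stood at 2.12 Å, 0.02 Å too long. Worth copying down for the alkene end too: at the start Pd1-C2 is 2.36 Å, at the transition state 2.36 Å, at the end 2.70 Å. At the transition state C6-C2 is 1.41 Å; it is 1.36 Å at the start and 1.54 Å at the end. Pd1-C6 is 2.17 Å at the transition state and 2.07 Å at the end. Last, the two phosphorus atoms. At the transition state Pd1-P3 stands at 2.30 Å; it is 2.36 Å at the start and 2.25 Å at the end. Pd1-P5 passes from 2.25 Å through 2.28 Å at the transition state to 2.37 Å.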